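What barrier does the step `[H]/N=[CH:3]/[CH2:2][OH:8]>>[O:8]=[CH2:2].N=[CH2:3]` have, and where does it stand among the steps of its class?

Start with the bonds that have to be made and broken: C3-H8 forms, O8-H8 breaks and C2-C3 breaks. What is called its class here: steps of two public data sets, computed anew, whose bonds form, break and change in order between the same elements and in the same pattern as this one's.

Now read the reactant, `[H]/N=[CH:3]/[CH2:2][OH:8]`, atom by atom. It is a single neutral open-chain molecule with two carbons. C2 is a methylene carbon: it bears two hydrogens and is joined to C3 on one side and to O8 on the other. O8 is the oxygen of a hydroxyl group, and the hydrogen of that group is H8. C3 is the carbon of an imine: it bears one hydrogen, it is joined to C2 by a single bond and to a nitrogen by a double bond, and that nitrogen carries one hydrogen of its own. The double bond between C3 and the nitrogen is drawn on both sides of the arrow.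

H8 passes from O8 to C3 in this one step, and the chain comes apart at C2-C3. The remaining change lies at C2-O8, a single bond in the reactant, which rises to a double bond. At the saddle point the reacting atoms C2, C3, O8 and H8 form a ring of four atoms. One molecule gives two: in formaldehyde, `[CH2:2]=[O:8]`, C2 now bears O8 by a double bond beside its two hydrogens, and in methanimine, `[CH2:3]=N`, C3 now bears the former H8 beside its own hydrogen.

The geometries come from B3LYP-D3(BJ)/def2-SVP; the barriers, electronic energies in the gas phase, count from the minimum at the reactant end of the path. The barrier of this step: 96.0 kcal/mol at B3LYP/def2-SVP; 95.9 kcal/mol at B3LYP-D3(BJ)/def2-SVP; the move, -0.1 kcal/mol. Of its class 194 steps are computed alike: for them that move has a median of 0.0 kcal/mol, and eight of ten lie between -0.4 kcal/mol and +0.4 kcal/mol: this step lies inside that span. Between B3LYP/def2-SVP and B3LYP-D3(BJ)/def2-SVP the class's median move is small, 0.0 kcal/mol: on a next step of this class computed alike it is the allowance that counts: 0.4 kcal/mol around the barrier at B3LYP/def2-SVP with the median added, as in eight of ten or more of these steps. For this step too the sum came within the allowance: 96.0 kcal/mol, 0.1 kcal/mol from its barrier at B3LYP-D3(BJ)/def2-SVP; taken as it is, the barrier at B3LYP/def2-SVP misses that at B3LYP-D3(BJ)/def2-SVP by 0.1 kcal/mol; this step is itself among the 194 steps counted.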